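You asked what this gold complex does, and the answer starts with the groups next to the metal in `[Au+:3]<-1(<-[P:5](c2ccccc2)(c2ccccc2)c2ccccc2)<-[CH:2]#[C:4]1CN[C:6](C[C@H]1C(=O)N(C(C)C)C(=O)c2cccn21)=[O:1]>>[Au:3](/[CH:2]=[C:4]1/[O:1][C:6](C[C@@H]2n3cccc3C(=O)N(C(C)C)C2=O)=[NH+]C1)<-[P:5](c1ccccc1)(c1ccccc1)c1ccccc1`. The ligands of Au3 at the start include triphenylphosphine. The other group on Au3 is the triple bond C2-C4, held side-on through both of its carbons. C2 carries only a hydrogen besides. From C4 a methylene group leads to a nitrogen bearing a hydrogen, and that nitrogen sits on the amide carbon C6, which holds O1. Beyond C6, another methylene group runs to a fused ring system, where a pyrrole shares an edge with a ring containing an isopropyl-substituted nitrogen and carbonyl groups. That far end of the molecule stays as drawn throughout.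

The step is the attack of an amide oxygen on an alkyne bound to gold. In the drawing C4-O1 forms, and Au3-C4 breaks. The new ring in the end drawing holds C4, O1, C6, the amide nitrogen and the methylene carbon, and Au3 stays on C2 with its phosphorus ligand. The complex is a cation with one charge, treated without a counterion. The source of the coordinates and energies is OrbMol v2, a neural network potential.

The drawing leaves the path itself open, and we can take it question by question. How much of the new bond exists at the saddle? C4-O1 is 1.98 Å at the transition state and 1.48 Å in the product form. Does gold let go of C4 early, or only at the end? Au3-C4 is 2.36 Å in the reactant form, 2.82 Å at the transition state and 2.92 Å in the product form. Does Au3 settle onto C2 along the way? At the transition state Au3-C2 measures 2.11 Å; it is 2.22 Å in the reactant form and 2.06 Å in the product form. At the saddle point the angle Au3-C2-C4 comes to 111°; it is 81° in the reactant form and 118° in the product form. What happens to the triple bond? In the reactant form C2-C4 is 1.22 Å, at the transition state 1.25 Å, in the product form 1.31 Å. Does the carbonyl feel the attack? At the saddle point O1-C6 measures 1.24 Å; it is 1.21 Å in the reactant form and 1.29 Å in the product form. And what about the axis through phosphorus, gold and C2? The angle P5-Au3-C2 runs from 174° in the transition structure to 168° in the product form.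

How much does the whole passage cost, and where does it end? OrbMol v2 aims to copy ωB97M-V/def2-TZVPD; a small network taught at this level on like steps corrected its electronic energies. With the shapes in hand, turn to the energies. Energies are gas-phase electronic energy, counted from the starting minimum, where nothing else is named. The path crosses a saddle point 8.8 kcal/mol above the start in electronic energy and carries a free energy barrier of 9.1 kcal/mol at 298 K and one atmosphere (low modes treated after Grimme). The barrier comes from a single initial conformer. Counted from the start, the final form is 2.2 kcal/mol lower in electronic energy. The thermal terms were taken from the potential without the correction. In free energy at 298 K, the end minus the start is -0.4 kcal/mol.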